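Notes to self on the ring closure of `C[c:9]1[n:5][c:8](N)[c:4](N)[nH]1` to `C[C:9]12[N:5]=[C:8](N)[C:4]1(N)N2`. Start with who sits where. C9 carries the methyl group and lies between the two ring nitrogens, the one that bears a hydrogen and N5. C4 carries an amino group and is bonded to that same hydrogen-bearing nitrogen and to C8. C8 carries the second amino group and is bonded to N5. In the five-membered ring C4 and C9 are not bonded to each other; they are both neighbours of the hydrogen-bearing nitrogen.

What must happen as drawn: C4-C9 forms. That closes a ring of three atoms (C4, C9 and the hydrogen-bearing nitrogen) and leaves a ring of four atoms (C9, C4, C8, N5) sharing the new bond. In the product drawing C4-C8 drops to a single bond, and the one remaining double bond is drawn between C8 and N5. Both C4 and C9 end up with four single bonds each, the methyl and the amino group still attached.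

Now the guesses made from the drawings alone. The forecaster reasoned that the delocalized five-membered ring would be given up entirely and that two small fused rings would be costly to build. It thought the amino groups and the methyl group would offer no help in the product (a mistake for the amino group on C8, which is conjugated with the C8-N5 double bond in a stabilized amidine). On those grounds the barrier was expected to be very high. The forecaster argued that a product lying so high should pull the transition state toward itself, so a late transition state was expected. The forecaster reasoned that only one bond is made and that no intermediate should appear, so a path in one continuous stage was expected.

Conventions for my numbers: what follows is electronic energy at B3LYP-D3(BJ)/def2-SVP in the gas phase wherever nothing else is named, with each barrier counted from the minimum at the reactant end of the path; bond orders are Wiberg bond orders in the IAO basis and charges are IAO charges.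

Walking along the path, the thing to watch is the distance between the two carbons that have to join. Close to the start, at 7% of the stretch of the path in which the bonds change the electronic energy at B3LYP-D3(BJ)/def2-SVP in the gas phase is 85.8 kcal/mol above the minimum at the reactant end of the path, with C4-C9 at 1.92 Å (bond order 0.23). Where is the top? The calculation says that the transition state comes at 22% of the stretch of the path in which the bonds change. The climb itself comes out as an 87.5 kcal/mol barrier in electronic energy above the minimum at the reactant end of the path at B3LYP-D3(BJ)/def2-SVP in the gas phase. A single-point check on the same geometries gives an 83.0 kcal/mol barrier in electronic energy above the minimum at the reactant end of the path at ωB97M-V/def2-TZVP//B3LYP-D3(BJ)/def2-SVP in the gas phase. On the height: the blind forecast of 80.0 kcal/mol for the barrier in electronic energy above the minimum at the reactant end of the path at B3LYP-D3(BJ)/def2-SVP in the gas phase came out 7.5 kcal/mol too low. On the position: the blind forecast that the transition state would be late does not hold: judged by how far the bond changes have come, the transition state is early.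

Next, look at the same carbon pair on the product side of the top. According to the calculation, at 78% of the stretch of the path in which the bonds change the electronic energy at B3LYP-D3(BJ)/def2-SVP in the gas phase is 79.0 kcal/mol above the minimum at the reactant end of the path, with C4-C9 at 1.58 Å (bond order 0.86). On the shape of the path: the blind forecast that the path would run in one stage holds: the path has a single stage.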